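A: Rings first, in `CC(Oc1c(OC)c(OC(C)C)cc2c1[c:5](=[O:9])[c:8](-[c:7]1[cH:12]sc3ccc[cH:1][c:4]31)[c:3]([o:10]2)-[n:2]1ncn[cH:6]1)C`. A benzene ring is fused to a six-membered ring that holds O10 and the carbonyl carbon C5. The benzene ring carries a methoxy group between two isopropoxy groups, and one isopropoxy group sits beside the fusion carbon that bears C5.

B: The six-membered ring continues through C8 and C3. C8 is bonded to C7 of a benzothiophene, whose five-membered ring holds sulfur and C12. C3 carries a triazole, a five-membered ring with three nitrogens, attached through N2.

A: Structures and energies were taken from a neural network potential, OrbMol v2. The bond C8-C7 is the moving part, and the drawing is the same at both ends of the path.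

B: What happens here is a biaryl-type turn through the plane. Two ring systems pivot on that single bond, each with a pair of flanking atoms.

A: Around C8-C7, C4 belongs to a fused ring, C12 bears a hydrogen, C3 bears an aryl ring and C5 bears a carbonyl oxygen. Going through the plane brings C3 past C12 and C5 past C4.

B: How far do the rings swing, and does the angle at C7 give way?

A: The twist of one ring against the other moves from about 70° through 4° at the saddle point to about 70°. The torsion C3-C8-C7-C4 is 180° in the transition state. The angle C8-C7-C4 is 124° at the start, 129° at the saddle and 124° at the end.

B: Which atoms come nearest each other on the way through?

A: At the transition state, where C3 meets C12, N2···H12 is down to 2.24 Å. At the transition state, where C5 meets C4, O9···H1 is down to 1.97 Å.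

B: Does the triazole on C3 stay still during all this?

A: A turn about C3-N2 comes with the motion. The potential was fitted to ωB97M-V/def2-TZVPD.

B: How high is the top, and do the two ends share an energy?

A: Barriers start from the first minimum, as gas-phase electronic energy. The turn through the plane has a 15.0 kcal/mol barrier. The barrier is that of a single initial conformer.

B: The end lies 2.1 kcal/mol above the start. The profile also holds a return barrier of 12.9 kcal/mol.

A: A second flat form, C3 beside C4, was left out.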